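Begin with what the forecaster could see, and what it could not. It had the structures, the bonds that change, the level and the medium in front of it. It had no number from the calculation. You get the same view now: `C/[CH:8]=[CH:6]/Cl.Fc1cc(F)cc([C:9](=[O:3])[O:10][OH:2])c1>>C[C@@H:8]1[C@@H:6](Cl)[O:2]1.Fc1cc(F)cc([C:9]([OH:3])=[O:10])c1`.

The step drawn here, read from left to right, is an epoxidation of an alkene by a peracid (the Prilezhaev reaction).

Partner A is `C/[CH:8]=[CH:6]/Cl`, which bears C6 and C8, and partner B is `[O:3]=[C:9]([O:10][OH:2])c1cc(F)cc(F)c1`, which bears O2, O3, H2, C9 and O10.

What can you read off the drawing? C6 carries the chlorine and C8 carries the methyl group. O2 is the outer oxygen of the peroxide unit and holds H2. O10 links O2 to C9, and C9 carries O3 as its carbonyl oxygen. The benzene ring carries two fluorines. As drawn, C8-O2, C6-O2 and H2-O3 form, while O2-O10 and O2-H2 break.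

How high should the climb be? The forecaster reasoned that the chlorine would lower the nucleophilicity of the double bond and raise the barrier. The methyl group should partly compensate by donation. The two fluorines should make the peracid more electrophilic and lower the barrier somewhat. The forecaster concluded that the net barrier would sit somewhat above that of an ordinary electron-rich alkene with a simple peroxy acid.

And the lengths? The forecaster judged C8 to be the more nucleophilic end, so C8-O2 should be the shorter of the two new carbon-oxygen bonds and still long. O2-O10 should be substantially stretched and still far from broken. What should the transition state look like? The forecaster concluded that it would be early because the forming bonds would be long and the breaking bond only moderately elongated.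

Now you can turn to the calculation, and the energies need their ground rules. Energies are given in electronic energy with zero-point energy at PBE0-D3(BJ)/def2-TZVP//B3LYP-D3(BJ)/def2-SVP in the gas phase, unless something else is named, and a barrier is counted from the complex of the two partners.

How high is the climb? One figure comes from the smaller basis: the calculation has a 12.0 kcal/mol barrier in electronic energy above the separated molecules at B3LYP-D3(BJ)/def2-SVP in the gas phase. What goes into that figure? The 2.4 kcal/mol of electronic energy to distort partner A, the 27.6 kcal/mol of electronic energy to distort partner B and the electronic interaction energy of -18.0 kcal/mol between them add up to the barrier of 12.0 kcal/mol in electronic energy above the separated molecules at B3LYP-D3(BJ)/def2-SVP in the gas phase. For the main figure of this case, you have a 19.9 kcal/mol barrier in electronic energy with zero-point energy above the complex of the two partners at PBE0-D3(BJ)/def2-TZVP//B3LYP-D3(BJ)/def2-SVP in the gas phase. The blind forecast of 17.0 kcal/mol for the barrier in electronic energy with zero-point energy above the complex of the two partners at PBE0-D3(BJ)/def2-TZVP//B3LYP-D3(BJ)/def2-SVP in the gas phase lies 2.9 kcal/mol under the calculated value.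

Next, go to the geometry of the saddle point. Take the bond from oxygen to the methyl-bearing carbon. The optimised structure has C8-O2 at 1.96 Å at the transition state, and the path ends with C8-O2 at 1.46 Å at the product end of the path. The blind forecast of 2.02 Å for C8-O2 at the transition state is 0.06 Å longer than the calculated value and counts as a hit. Its partner on the other carbon comes in beside it: C8-O2 at the transition state, 1.96 Å, is shorter than C6-O2, 2.19 Å. What about the peroxide bond? The path takes it from O2-O10 at 1.42 Å at the reactant end of the path to O2-O10 at 1.84 Å at the transition state. The forecast of 1.85 Å for O2-O10 is 0.01 Å longer than the calculated value and counts as a hit. And the hydrogen? At the saddle point you find O2-H2 at 1.01 Å and H2-O3 at 1.63 Å.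

Which pair of orbitals sits closer? The gap from the HOMO of partner A to the LUMO of partner B at B3LYP-D3(BJ)/def2-SVP, 4.4 eV, is smaller than the gap from the HOMO of partner B to the LUMO of partner A at B3LYP-D3(BJ)/def2-SVP, 7.6 eV. Before you read any charge or bond order, note what the terms mean: charges are IAO charges and bond orders are Wiberg bond orders in the IAO basis, at B3LYP-D3(BJ)/def2-SVP. Where does the charge go? Partner A has given up 0.34 e of charge at the transition state, and partner B has taken up 0.34 e of charge at the transition state.

That leaves the look of the transition state. How far has each bond come? O2-O10 has made 48% of its change in bond order at the transition state, and C8-O2 has made 40% of its change in bond order. On the other carbon, C6-O2 has made 26% of its change in bond order. Around the hydrogen, H2-O3 has made 14% of its change in bond order, and O2-H2 has made 10% of its change in bond order. The several forming and breaking bonds have made 28% of their change in bond order on average. The blind forecast that the transition state would be early holds: the transition state is early.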